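`COc1cccc([C@@:1]2(C)[CH:3]=[CH:9][CH2:4][S:6]2(=O)=O)c1>>COc1cccc(/[C:1](C)=[CH:3]/[CH:9]=[CH2:4])c1.O=[S:6]=O`

`CC(C)C[C@@:1]1(C)[CH:3]=[CH:9][CH2:4][S:6]1(=O)=O>>CC(C)C/[C:1](C)=[CH:3]/[CH:9]=[CH2:4].O=[S:6]=O`

Read from left to right, both reactions drawn here are of one class: each is a cheletropic loss of sulfur dioxide from a 3-sulfolene to a diene.

One group differs between the two structures: the 3-methoxyphenyl member has a benzene ring on C1, with a methoxy group at the ring's meta position, and the isobutyl member has an isobutyl group on C1, attached through its methylene carbon. The rest of the drawing is common to both. Each reactant has a five-membered ring of four carbons and one sulfur. Going round the ring: C1, C3, C9, C4, S6, and back to C1. C3 and C9 share the ring double bond, C4 is a methylene, and S6 carries two doubly bonded oxygens. C1 is a stereocentre and also bears a methyl group.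

Both members change in the same way. Two bonds break, C1-S6 and C4-S6, and S6 leaves the carbon chain. C1-C3 rises to a double bond, C9-C4 rises to a double bond, and C3-C9 drops to a single bond. Note for later: the varied group sits directly on a reacting atom. C1 is one of the two carbons bonded to S6. The products are sulfur dioxide, built from S6 and its two oxygens, and an open-chain diene running C1, C3, C9, C4. In that diene, C4 is the terminal methylene, and C1 holds the methyl group and the varied group.

Both members' barriers are counted from the reactant at its lowest located minimum; electronic energy and the level B3LYP-D3(BJ)/def2-SVP apply to every barrier here; each structure is the one optimised in the gas phase, with the solvent model added by a single-point calculation; a gap is called only where it is larger than 1.0 kcal/mol.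

The 3-methoxyphenyl member's barrier stands at 20.2 kcal/mol and the isobutyl member's at 22.5 kcal/mol in the gas phase; the 3-methoxyphenyl member's is the lower by 2.3 kcal/mol.

For the 3-methoxyphenyl member the barrier in a conductor-like polarizable continuum model of acetonitrile is 21.4 kcal/mol, for the isobutyl member it is 22.8 kcal/mol; the 3-methoxyphenyl member's is the lower by 1.4 kcal/mol.

Going from the gas phase to the conductor-like model of acetonitrile, the barrier of the 3-methoxyphenyl member moves by +1.2 kcal/mol, that of the isobutyl member by +0.3 kcal/mol; with its sign, as the isobutyl member's barrier less the 3-methoxyphenyl member's, the gap reads +2.3 kcal/mol and then +1.4 kcal/mol: a move of 0.9 kcal/mol.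

Taking the counted pairs of the class together, 397 pairs of 293 reactions, a single barrier moves by a median of 0.9 kcal/mol, the gap of a pair by a median of 0.7 kcal/mol, signs left aside; eight of ten gaps stay within 1.5 kcal/mol; of the 225 pairs whose gap is called in the gas phase, the order in the conductor-like model of acetonitrile is the same in 173, the reverse in 1 and too close to call in 51; this pair is one of those counted.

For a further pair of this class, take the gap in the gas phase as the estimate of the gap in the conductor-like model of acetonitrile, usually to within 1.5 kcal/mol; against a gap's 0.7 kcal/mol, a barrier's own median move is 0.9 kcal/mol: more, but not twice as much; how true the continuum model is lies outside these numbers.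

This pair's own move of the gap, 0.9 kcal/mol, lies within the 1.5 kcal/mol that covers eight cases of ten; the pair's order holds: the 3-methoxyphenyl member has the lower barrier in the gas phase and in the conductor-like model of acetonitrile.

How often such an estimate holds was counted on some computed cases of the class; for further cases it may hold less often.

With the geometries unchanged, a better level, ωB97M-V/def2-TZVP, gives gas-phase barriers of 33.7 kcal/mol for the 3-methoxyphenyl member and 36.0 kcal/mol for the isobutyl member.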